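Which bonds change when this sulfine meets this alkyne, and how high is the barrier of the step?

Start with the drawing, `CC(C)/[CH:7]=[S+:1]/[O-:8].C[C:9]#[C:5]c1ccco1>>CC(C)[C@@H:7]1[S:1][O:8][C:5](c2ccco2)=[C:9]1C`, and with the groups on and next to the reacting atoms. The step drawn here, read from left to right, is a 1,3-dipolar cycloaddition of a sulfine (a thiocarbonyl oxide) to an alkyne.

In the sulfine, `CC(C)/[CH:7]=[S+:1]/[O-:8]`, the carbon C7 carries an isopropyl group and one hydrogen, and a double bond joins it to S1. S1 in turn holds O8, and the drawing puts a formal positive charge on S1 and a formal negative charge on O8. The reacting chain of the sulfine is therefore C7, S1 and O8, with carbon at one end and oxygen at the other.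

In the alkyne, `C[C:9]#[C:5]c1ccco1`, a triple bond joins C9 and C5. C9 carries a methyl group. C5 carries a furan ring, attached through the ring carbon next to the ring oxygen. The two ends of the triple bond thus bear different groups.

Two bonds form: C7-C9 joins the carbon of the sulfine to the methyl-bearing alkyne carbon, and O8-C5 joins the oxygen of the sulfine to the furan-bearing one. In the same step C7-S1 drops to a single bond and C9-C5 drops to a double bond. S1 and O8 stay bonded to each other. At the saddle point the reacting atoms form a ring of five atoms.

The product, `C[C:9]1=[C:5](c2ccco2)[O:8][S:1][C@H:7]1C(C)C`, is a ring closed by the new bonds and drawn with no formal charges. C7 now bears the isopropyl group, its hydrogen, S1 and C9, with a defined configuration. C5 bears the furan ring and O8, and C9 keeps its methyl group.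

Gas phase, electronic energies, barriers from the separated molecules; the geometries come from B3LYP-D3(BJ)/def2-SVP. +6.9 kcal/mol: by so much this step's barrier moves from B3LYP-D3(BJ)/def2-SVP, 13.1 kcal/mol, to B3LYP-D3(BJ)/def2-TZVP, 20.0 kcal/mol. In its class, 511 steps computed alike, the same change comes to +8.2 kcal/mol in the median and to between +6.9 kcal/mol and +9.8 kcal/mol in eight of ten: this step lies at the lower edge of that span. The barrier at B3LYP-D3(BJ)/def2-SVP with the class's median added came within 1.6 kcal/mol of the barrier at B3LYP-D3(BJ)/def2-TZVP in eight of ten or more of these steps: allow for as much on a next step of the class. For this step the sum is 21.3 kcal/mol and the barrier at B3LYP-D3(BJ)/def2-TZVP 20.0 kcal/mol: 1.3 kcal/mol apart, within the allowance.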